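Take the reaction as drawn: `[CH2:4]=[CH:7][C@H]1CC(=O)c2c(N1C(OC)=O)ccc(c2)F.[O-:1][N+:5]#[C:9]c1ccc(cc1)F>>[O:1]1[C@@H:7]([CH2:4][C:9](c2ccc(F)cc2)=[N:5]1)[C@@H]1N(C(OC)=O)c2c(C(=O)C1)cc(F)cc2`. You want two new bonds here, C4-C9 and C7-O1. None of the drawn bonds breaks. In the same step C4-C7 falls to a single bond, and C9-N5, a triple bond on the left, is a double bond on the right. This is a cycloaddition of a nitrile oxide to a terminal alkene.

Now look at what sits on the reacting atoms. In the substrate, `C1C(c2c(N(C(OC)=O)[C@H]1[CH:7]=[CH2:4])ccc(F)c2)=O`, C4 is a methylene end carrying two hydrogens. C7 carries one hydrogen and is joined to the ring carbon bonded to the ring nitrogen. That nitrogen bears the methoxycarbonyl group and belongs to a six-membered ring that also holds a carbonyl group. In the fluorophenyl nitrile oxide, `c1(ccc([C:9]#[N+:5][O-:1])cc1)F`, C9 bears the fluorophenyl ring, O1 carries the formal negative charge, and N5 carries the formal positive charge. What do the new connections make? C4 bonds to C9, and C7 bonds to O1. The product therefore carries a new five-membered ring as well as the six-membered one.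

So what should you ask of the transition state? How long are the two new bonds there? What bond order does each carry? What has become of the bonds that lose order? Which partner gives up charge? Energies and coordinates stem from OrbMol v2 (a neural network potential). The potential imitates ωB97M-V with def2-TZVPD. A small network trained on like steps at the potential's target DFT level corrected geometries and energies alike.

For what follows, bond orders (Wiberg) and charges were computed with GFN2-xTB. Take the lengths: the transition state shows 2.13 Å for C4-C9 and 2.28 Å for C7-O1 at the transition state. Compare C4-C9 measuring 1.51 Å in the path's last minimum and C7-O1 measuring 1.44 Å at the end of the path.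

And the bonding at the saddle point? The two new bonds carry a bond order of 0.28 for C4-C9 in the transition structure and a bond order of 0.20 for C7-O1. What about the bonds of the reactants? The computation returns a bond order of 1.68 for C4-C7 at the saddle, a bond order of 2.07 for C9-N5 and a bond order of 1.37 for N5-O1.

Which way does charge go between the two molecules? The substrate has given up electron density at the transition state, and the fluorophenyl nitrile oxide has taken up electron density at the saddle point.

How large is the barrier, then? For this, values are gas-phase electronic energy, measured from the two partners' complex. For this step you get a barrier of 19.6 kcal/mol. And where does the step finish? It comes out with a reaction energy of -43.7 kcal/mol between the two end minima. Just one starting arrangement and conformer of the partners was followed.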